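The forecaster thought of the six-membered ring on the left of this drawing: `O=[S@:6]1[CH2:9][CH:5]=[CH:1][C@H:8](Cc2ccccc2)[O:3]1>>O=[S:6]=[O:3].c1ccc(C/[CH:8]=[CH:1]/[CH:5]=[CH2:9])cc1`. As drawn, from left to right, this step is a retro-hetero-Diels-Alder loss of sulfur dioxide from a sultine to a diene.

The ring runs through S6, O3, C8, C1, C5 and C9, with the benzyl group on C8 and a further oxygen on S6 outside the ring. As drawn, C8-O3 and C9-S6 break. C5-C1 drops to a single bond, C9-C5 and C1-C8 rise to double bonds, and O3-S6 rises to a double bond.

Which carbon link should stretch with more ease? The forecaster judged C8-O3 the weaker and more polarized link. It reasoned that O3 on sulfur would be a good leaving group. It thought that the benzyl group on C8 could stabilize partial positive character as the bond lengthened. The forecaster expected a strong stretch of C8-O3 at the transition state.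

And the link at C9? The forecaster reasoned that C9-S6 was long to begin with and sat on a primary carbon. It thought that this bond would simply stretch as electron density flowed toward the forming sulfur-oxygen double bond. It expected C9-S6 to be clearly elongated at the transition state and to keep more of its bonding, since carbon-sulfur bonds should break over a longer coordinate.

Where should the saddle point lie, and how high? The forecaster pictured the bond stretching and the growth of the diene as each part done there. It concluded that the transition state should be central. It argued that the carbon-oxygen bond should offer a soft path into the ring opening. It reasoned that a conjugated diene and a stable small gas should be strong gains. The forecaster expected the step to run on mild heating for these reasons.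

How far has C8-O3 stretched? The optimised structure has C8-O3 at 1.44 Å at the reactant end of the path and C8-O3 at 1.98 Å at the transition state. The forecast of 2.05 Å for C8-O3 is 0.07 Å longer than the calculated value and counts as a hit.

The next bond to ask about is C9-S6. The calculation has C9-S6 at 1.85 Å at the reactant end of the path and C9-S6 at 2.26 Å at the transition state. The forecast of 2.45 Å for C9-S6 is 0.19 Å longer than the calculated value.

How much bonding remains in these two links, and what has grown in its place? Bond orders are Wiberg bond orders in the IAO basis and charges are IAO charges, at B3LYP-D3(BJ)/def2-SVP. The bond order of C8-O3 at the transition state, 0.38, is smaller than that of C9-S6, 0.44. Along the carbon chain the saddle point carries a C9-C5 bond order of 1.37 at the transition state, a C1-C8 bond order of 1.35 and a C5-C1 bond order of 1.48. The link from O3 to S6 comes to an O3-S6 bond order of 1.09.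

How far along their way do the two breaking bonds stand? C9-S6 has covered 51% of the way to its product bond order. C8-O3 has covered 59% of the way to its product bond order. On average the two breaking bonds stand at 55% of their change in bond order. The pair shows a synchronicity of 0.92 at the transition state. The path has a single stage. The blind forecast that the transition state would be central holds: the transition state is central.

How high is the climb? Barriers are counted from the minimum at the reactant end of the path; unless something else is named they are given in free energy (harmonic, 1 atm), in the gas phase, at ωB97M-V/def2-TZVP//B3LYP-D3(BJ)/def2-SVP. The step as a whole comes with a reaction energy in free energy (harmonic, 1 atm) between the minima at the two ends of the path at ωB97M-V/def2-TZVP//B3LYP-D3(BJ)/def2-SVP in the gas phase that comes to 2.9 kcal/mol. The climb comes out as a 22.6 kcal/mol barrier in free energy (harmonic, 1 atm) above the minimum at the reactant end of the path at ωB97M-V/def2-TZVP//B3LYP-D3(BJ)/def2-SVP in the gas phase. The blind forecast of 26.0 kcal/mol for the barrier in free energy (harmonic, 1 atm) above the minimum at the reactant end of the path at ωB97M-V/def2-TZVP//B3LYP-D3(BJ)/def2-SVP in the gas phase lies 3.4 kcal/mol over the calculated value.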